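`C[C:6](/[N:7]=[CH:4]\C)=[CH2:9]`

One bond has to be made: C4-C9 forms. No bond of the chain is cut outright. Around the new bond, C6-C9 drops to a single bond, C6-N7 rises to a double bond, and C4-N7 drops to a single bond. The open chain is `C[C:6](/[N:7]=[CH:4]\C)=[CH2:9]`, and what comes out of it is `C[C:6]1=[N:7][CH:4](C)[CH2:9]1`.

What does the chain look like where the change takes place? C9 is a methylene end, joined to C6. C6 bears a methyl group and is bonded to N7. N7 is bonded to C4, and C4 carries a methyl group and a hydrogen. So C4 and C9 are the two ends of a chain of four atoms, and joining them closes a ring. At the saddle point the reacting atoms form a ring of four atoms.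

Where were the structures found? The saddle point and the minima on both sides of it were optimised at B3LYP-D3(BJ)/def2-SVP in the gas phase. Every other level named below is a single point on those structures.

How are the energies counted? The convention is this: unless something else is named, an energy here is an electronic energy at B3LYP-D3(BJ)/def2-SVP in the gas phase, and a barrier is counted from the minimum at the reactant end of the path.

How high is the climb from the open chain to the saddle point? At the level of the optimisation the calculation finds a barrier in electronic energy above the minimum at the reactant end of the path at B3LYP-D3(BJ)/def2-SVP in the gas phase that comes to 42.9 kcal/mol. For the ring against the chain it gives a reaction energy of 3.5 kcal/mol in electronic energy between the minima at the two ends of the path at B3LYP-D3(BJ)/def2-SVP in the gas phase.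

What does the dispersion term contribute? As for that, at B3LYP-D3(BJ)/def2-SVP, in electronic energy, the D3(BJ) dispersion term moves the barrier, counted from the minimum at the reactant end of the path, by 0.0 kcal/mol, which counts as about the same. With the term left out, the ring closure has a reaction energy of 2.8 kcal/mol in electronic energy between the minima at the two ends of the path at B3LYP/def2-SVP//B3LYP-D3(BJ)/def2-SVP in the gas phase.

What comes of the first change of level and basis set? Here in electronic energy in the gas phase, the change from B3LYP-D3(BJ)/def2-SVP to M06-2X/def2-TZVP//B3LYP-D3(BJ)/def2-SVP raises the barrier, counted from the minimum at the reactant end of the path, by 1.2 kcal/mol. Between the two minima the same single points yield a reaction energy of 1.5 kcal/mol in electronic energy between the minima at the two ends of the path at M06-2X/def2-TZVP//B3LYP-D3(BJ)/def2-SVP in the gas phase.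

And the remaining level? In this case in electronic energy in the gas phase, the change from B3LYP-D3(BJ)/def2-SVP to ωB97M-V/def2-TZVP//B3LYP-D3(BJ)/def2-SVP moves the barrier, counted from the minimum at the reactant end of the path, by 0.5 kcal/mol, which counts as about the same. The ring closure comes with a reaction energy of -0.4 kcal/mol in electronic energy between the minima at the two ends of the path at ωB97M-V/def2-TZVP//B3LYP-D3(BJ)/def2-SVP in the gas phase.

How do the four barriers stand side by side? On the geometries optimised at B3LYP-D3(BJ)/def2-SVP, the saddle point's and those of the minima on both sides, the barrier in electronic energy above the minimum at the reactant end of the path in the gas phase comes to 42.9 kcal/mol at B3LYP-D3(BJ)/def2-SVP, 42.9 kcal/mol at B3LYP/def2-SVP, 44.1 kcal/mol at M06-2X/def2-TZVP and 42.3 kcal/mol at ωB97M-V/def2-TZVP.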